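Cyano member: `C/[N+:9]([CH2-:1])=[CH:4]/C#N.C/[CH:5]=[CH:6]/C#N>>C[N:9]1[CH2:1][C@H:5](C)[C@@H:6](C#N)[C@H:4]1C#N`. Formyl member: `C/[N+:9]([CH2-:1])=[CH:4]/C#N.C/[CH:5]=[CH:6]/C=O>>C[N:9]1[CH2:1][C@@H:5](C)[C@H:6](C=O)[C@@H:4]1C#N`. Taken from left to right as drawn, the one reaction is a 1,3-dipolar cycloaddition of an azomethine ylide to an alkene and so is the other.

One change separates the two drawings: the group on C6 is a cyano group in the cyano member and a formyl group in the formyl member. Left-hand side, both members: two molecules. One is the ylide, with a positive charge on N9, a negatively charged methylene end at C1, and C4, which bears a cyano group of its own. That cyano group is there in both members; it is not the one that varies. The other molecule is the alkene, with a methyl group on C5 and the varied group on C6. Right-hand side: one molecule, an uncharged five-membered ring containing one nitrogen. Two new bonds stand there, C4-C6 and C1-C5. C6-C5 drops to a single bond. The carbon-nitrogen double bond of the ylide is gone as well, with a single bond between those two atoms. The varied group sits directly on an atom whose bonds change: on C6, on both sides. In the ring, C6 is bonded to C4 and C5.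

A reaction energy is, for both members, the difference between the separate, relaxed molecules of the two sides, left-hand side subtracted from right-hand side; structures are not part of the comparison: reactants and products are those optimised at B3LYP-D3(BJ)/def2-SVP for both levels; gas phase and electronic energy are common to the four reaction energies; a difference of 1.0 kcal/mol or less is too close to call; above that, the lower reaction energy is the more negative or less positive one. The reaction energies at B3LYP/def2-SVP are -43.3 kcal/mol (the cyano member) and -41.9 kcal/mol (the formyl member); the two differ by 1.4 kcal/mol, with the cyano member the lower. At B3LYP-D3(BJ)/def2-SVP, -51.7 kcal/mol is computed as the reaction energy of the cyano member, -50.6 kcal/mol as that of the formyl member; the difference comes to 1.1 kcal/mol, and the lower value belongs to the cyano member. Subtracting the cyano member's reaction energy from the formyl member's gives the energy of a formal exchange: the formyl member's reaction forwards, the cyano member's backwards. Between B3LYP/def2-SVP and B3LYP-D3(BJ)/def2-SVP the shifts in reaction energy are -8.4 kcal/mol for the cyano member, -8.7 kcal/mol for the formyl member; the difference was +1.4 kcal/mol and becomes +1.1 kcal/mol: a change of 0.3 kcal/mol. For 381 pairs from 354 reactions of the class, a pair's difference changes by a median of 0.7 kcal/mol, against 7.8 kcal/mol for a reaction energy alone, both as sizes; in eight pairs out of ten the change is 1.3 kcal/mol or less; for the 302 pairs that can be ranked at B3LYP/def2-SVP, the ranking at B3LYP-D3(BJ)/def2-SVP is the same in 269, reversed in 2 and too close to call in 31; this pair was itself counted. On a further pair from this class, no correction is applied: the difference at B3LYP/def2-SVP is taken over at B3LYP-D3(BJ)/def2-SVP, and eight times out of ten that misses by 1.3 kcal/mol or less; the lower member stays the lower in 269 of 302 pairs that can be ranked; the 0.7 kcal/mol of a difference compares with 7.8 kcal/mol for a reaction energy on its own: at least double; the counts compare one setting with the other and give no verdict on either level. For this pair the rule is off by 0.3 kcal/mol, a miss within the 1.3 kcal/mol that covers eight pairs in ten; the cyano member stays the lower member, at B3LYP/def2-SVP and at B3LYP-D3(BJ)/def2-SVP.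

How often such an estimate holds was counted on some computed cases of the class; for further cases it may hold less often.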